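`N#C[C:8]([CH:9]=[CH2:5])=[CH2:1].CN(C)C(=O)[C:6]#[CH:4]`

Six atoms make up the ring in which the bonds change at the saddle point, C1, C8, C9, C5, C4 and C6, and they come from this reaction: `N#C[C:8]([CH:9]=[CH2:5])=[CH2:1].CN(C)C(=O)[C:6]#[CH:4]>>CN(C)C(=O)[C:6]1=[CH:4][CH2:5][CH:9]=[C:8](C#N)[CH2:1]1`.

I read it the way I read any scheme, from the left. `[CH2:5]=[CH:9][C:8](=[CH2:1])C#N` carries the cyano group on C8, and C1 and C5 are its two methylene ends. `[CH:4]#[C:6]C(=O)N(C)C` carries the dimethylamide group on C6, and C4 is the alkyne carbon with the hydrogen on it. Two bonds form: C5-C4 forms at one end and C1-C6 forms at the other. C8-C1 drops to a single bond, C5-C9 drops to a single bond, and C9-C8 rises to a double bond. C4-C6 is drawn triple on the left and double on the right. The product, `CN(C)C(=O)[C:6]1=[CH:4][CH2:5][CH:9]=[C:8](C#N)[CH2:1]1`, has a ring of six carbons, and C1 stands between the carbon with the dimethylamide group and the carbon with the cyano group.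

As drawn, from left to right, this step is a Diels-Alder reaction with an alkyne as the dienophile.

Turning an acyl group about its bond to the alkyne carbon can give more than one saddle point, and only one of them is given here, so its barrier is not shown to be the lowest; a check of eight reactions of amide, aldehyde, trifluoromethyl ketone and diester alkynes (b3lyp-d3bj with def2-svp, up to five starts each) found two to four, the two lowest about the same in height on six, close on two.

The saddle point and the minima on both sides were optimised at B3LYP-D3(BJ)/def2-SVP in gas phase, and every other level here is a single point on those geometries. Any barrier I pick out of a paper comes with a level attached, and that raises some plain questions. How high is this barrier? How much does the figure change when the level changes? What happens to the reaction energy under the same changes?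

Unless something else is named, barriers are counted from the separated molecules and given in electronic energy, in the gas phase, at B3LYP-D3(BJ)/def2-SVP.

Begin with a swap of basis set alone: in electronic energy in the gas phase, the change from B3LYP-D3(BJ)/def2-SVP to B3LYP-D3(BJ)/6-31G(d)//B3LYP-D3(BJ)/def2-SVP moves the barrier, counted from the separated molecules, by 0.9 kcal/mol: the two values count as about the same. Now a new functional, with the basis set kept: in electronic energy in the gas phase, the change from B3LYP-D3(BJ)/def2-SVP to PBE0-D3(BJ)/def2-SVP//B3LYP-D3(BJ)/def2-SVP lowers the barrier, counted from the separated molecules, by 1.6 kcal/mol. A further level pairs that new name with another basis set: in electronic energy in the gas phase, the change from B3LYP-D3(BJ)/def2-SVP to PBE0-D3(BJ)/def2-TZVP//B3LYP-D3(BJ)/def2-SVP moves the barrier, counted from the separated molecules, by 0.2 kcal/mol: the two values count as about the same. The remaining level differs in both name and basis set: in electronic energy in the gas phase, the change from B3LYP-D3(BJ)/def2-SVP to M06-2X/def2-TZVP//B3LYP-D3(BJ)/def2-SVP raises the barrier, counted from the separated molecules, by 5.3 kcal/mol.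

Now the heights themselves, in the same order. The starting figure is a barrier of 10.8 kcal/mol at B3LYP-D3(BJ)/def2-SVP in the gas phase, in electronic energy, above the separated molecules. Next comes a barrier of 9.9 kcal/mol at B3LYP-D3(BJ)/6-31G(d)//B3LYP-D3(BJ)/def2-SVP in the gas phase, in electronic energy, above the separated molecules. The third entry on my list is a barrier of 9.2 kcal/mol at PBE0-D3(BJ)/def2-SVP//B3LYP-D3(BJ)/def2-SVP in the gas phase, in electronic energy, above the separated molecules. The fourth is a barrier of 11.0 kcal/mol at PBE0-D3(BJ)/def2-TZVP//B3LYP-D3(BJ)/def2-SVP in the gas phase, in electronic energy, above the separated molecules. The list closes with a barrier of 16.1 kcal/mol at M06-2X/def2-TZVP//B3LYP-D3(BJ)/def2-SVP in the gas phase, in electronic energy, above the separated molecules.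

Now the product end of the step, taking the levels in the same order once more. The starting level has a -69.0 kcal/mol reaction energy at B3LYP-D3(BJ)/def2-SVP in the gas phase, in electronic energy, between the separate, relaxed molecules of the two sides. The swap of basis set brings a -69.2 kcal/mol reaction energy at B3LYP-D3(BJ)/6-31G(d)//B3LYP-D3(BJ)/def2-SVP in the gas phase, in electronic energy, between the separate, relaxed molecules of the two sides. The third entry is a -79.4 kcal/mol reaction energy at PBE0-D3(BJ)/def2-SVP//B3LYP-D3(BJ)/def2-SVP in the gas phase, in electronic energy, between the separate, relaxed molecules of the two sides. The fourth is a -72.5 kcal/mol reaction energy at PBE0-D3(BJ)/def2-TZVP//B3LYP-D3(BJ)/def2-SVP in the gas phase, in electronic energy, between the separate, relaxed molecules of the two sides. The list closes with a -63.9 kcal/mol reaction energy at M06-2X/def2-TZVP//B3LYP-D3(BJ)/def2-SVP in the gas phase, in electronic energy, between the separate, relaxed molecules of the two sides.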